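I start with the drawing: `COC(=O)[N-:2][N+:5](C)=[CH2:7].CC[C:1]#[CH:4]>>CC[C:1]1=[CH:4][N:2](C(=O)OC)[N:5](C)[CH2:7]1`. I take the left molecule atom by atom. N2 carries the formal negative charge and bears the methoxycarbonyl group, with the carbonyl carbon directly on it. N5 carries the formal positive charge. It bears a methyl group and is double-bonded to C7. C7 is a methylene end with two hydrogens on it. Now the alkyne. C1 bears the ethyl group. C4 bears one hydrogen. The two alkyne carbons are different, then, and the drawing pairs C7 with C1 and N2 with C4.

I settle the bookkeeping next. C7-C1 is a new bond. N2-C4 is a new bond. C7-N5 drops to a single bond. C1-C4 is triple in the alkyne and double in the ring. I walk around that ring: C1, C4, N2, N5, C7, and back to C1. The methoxycarbonyl group stays on N2, the methyl group stays on N5, and the ethyl group stays on C1. Both formal charges are gone on the right-hand side. The product `CCC1=CN(C(=O)OC)N(C)C1` holds a five-membered ring.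

As drawn, from left to right, this step is a 1,3-dipolar cycloaddition of an azomethine imine to an alkyne.

The drawing gives me the bonds. For the path I turn to the calculation, and I fix its terms now. Unless the sentence names something else, read every energy as electronic energy at B3LYP-D3(BJ)/def2-SVP in the gas phase and every barrier as measured from the complex of the two partners. For the bonds, the bond orders are of Wiberg's kind, in the IAO basis. The path runs in one stage.

I commit to following the path from the reactant end. Where does the transition state lie? 35% of the stretch of the path in which the bonds change lies before the transition state. I look there at C7 and C1, and at N2 and C4: once 35% of the stretch of the path in which the bonds change lies behind, the electronic energy at B3LYP-D3(BJ)/def2-SVP in the gas phase has come to 10.0 kcal/mol above the complex of the two partners; C7-C1 measures 2.30 Å (bond order 0.28), N2-C4 measures 2.25 Å (0.25).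

How high is the barrier? The calculation gives a barrier of 10.0 kcal/mol at B3LYP-D3(BJ)/def2-SVP in the gas phase, in electronic energy, above the complex of the two partners. Beside it stands a barrier of 13.5 kcal/mol at ωB97M-V/def2-TZVP//B3LYP-D3(BJ)/def2-SVP in the gas phase, in electronic energy, above the complex of the two partners.

How far has the bond making come at the transition state? The two forming bonds have made 25% of their change in bond order at the transition state, on average: by that measure (under 40% early, over 60% late) it is early; where it lies on the way, in per cent of the stretch, is another measure.

I stay with C7-C1 and N2-C4 and move on along the path. Once 98% of the stretch of the path in which the bonds change lies behind, the electronic energy at B3LYP-D3(BJ)/def2-SVP in the gas phase has come to 41.8 kcal/mol below the complex of the two partners; C7-C1 measures 1.55 Å (bond order 0.97), N2-C4 measures 1.53 Å (0.98).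

From the point at 98% of that stretch the energy has 18.8 kcal/mol yet to fall to the minimum at the product end of the path. For the whole step the calculation has a -60.6 kcal/mol reaction energy at B3LYP-D3(BJ)/def2-SVP in the gas phase, in electronic energy, between the minima at the two ends of the path.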